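`Cl[C:5]([CH:1]=[CH2:6])=[CH2:9].C[CH:7]=[S:2]`

Which number is "the barrier" of a reaction, when one saddle point seems to carry several?

Let us begin with the ring of atoms in which the bonds change, here the six atoms C6, C1, C5, C9, S2 and C7 of this step: `Cl[C:5]([CH:1]=[CH2:6])=[CH2:9].C[CH:7]=[S:2]>>C[C@@H:7]1[CH2:6][CH:1]=[C:5](Cl)[CH2:9][S:2]1`. The transition state on this path is exo. In the drawing, C6-C7 is a new bond and C9-S2 is a new bond. C1-C5 rises to a double bond. C6-C1 drops to a single bond, C5-C9 drops to a single bond, and C7-S2 drops to a single bond. The chlorine stays on C5 and the methyl group stays on C7. The step drawn here, read from left to right, is a hetero-Diels-Alder reaction of a diene with a thiocarbonyl compound.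

How high is the saddle point above the start of this step? Which kind of energy stands behind that height, and from which starting point is it counted? For what comes now, energies are given in electronic energy at ωB97M-V/def2-TZVP//B3LYP-D3(BJ)/def2-SVP in the gas phase and a barrier is counted from the separated molecules, unless something else is named.

Begin with the bare electronic energy: the step has a barrier that comes to 11.9 kcal/mol above the separated molecules, in electronic energy at ωB97M-V/def2-TZVP//B3LYP-D3(BJ)/def2-SVP in the gas phase. Now bring in the vibrations of the molecules. Zero-point energy is the vibrational energy that a molecule keeps even in its lowest vibrational state. With that term, the step has a barrier that comes to 13.6 kcal/mol above the separated molecules, in electronic energy with zero-point energy at ωB97M-V/def2-TZVP//B3LYP-D3(BJ)/def2-SVP in the gas phase. At B3LYP-D3(BJ)/def2-SVP in the gas phase, electronic energy with zero-point energy in place of electronic energy raises the barrier, counted from the separated molecules, by 1.7 kcal/mol.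

Enthalpy is the next kind of energy, and with it the step has a barrier that comes to 12.8 kcal/mol above the separated molecules, in enthalpy at ωB97M-V/def2-TZVP//B3LYP-D3(BJ)/def2-SVP in the gas phase. At B3LYP-D3(BJ)/def2-SVP in the gas phase, enthalpy in place of electronic energy moves the barrier, counted from the separated molecules, by 0.9 kcal/mol: the two values count as about the same. Free energy comes next, and there the step has a barrier that comes to 26.2 kcal/mol above the separated molecules, in free energy (harmonic, 1 atm) at ωB97M-V/def2-TZVP//B3LYP-D3(BJ)/def2-SVP in the gas phase. At B3LYP-D3(BJ)/def2-SVP in the gas phase, free energy (harmonic, 1 atm) in place of electronic energy raises the barrier, counted from the separated molecules, by 14.3 kcal/mol. Treating the low modes after Grimme, the step has a barrier that comes to 26.6 kcal/mol above the separated molecules, in free energy (low modes after Grimme, 1 atm) at ωB97M-V/def2-TZVP//B3LYP-D3(BJ)/def2-SVP in the gas phase. The standard state is the remaining choice among the kinds of energy. With the harmonic treatment, the new standard state gives a barrier that comes to 24.3 kcal/mol above the separated molecules, in free energy (harmonic, 1 M) at ωB97M-V/def2-TZVP//B3LYP-D3(BJ)/def2-SVP in the gas phase. With the treatment after Grimme, it gives a barrier that comes to 24.7 kcal/mol above the separated molecules, in free energy (low modes after Grimme, 1 M) at ωB97M-V/def2-TZVP//B3LYP-D3(BJ)/def2-SVP in the gas phase.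

From where have we been counting? All of these values start from the separated molecules. Two partners can also form a complex, and that minimum at the reactant end of the path is a starting point of its own. From that complex, the step has a barrier that comes to 11.7 kcal/mol above the complex of the two partners, in electronic energy at ωB97M-V/def2-TZVP//B3LYP-D3(BJ)/def2-SVP in the gas phase. The same saddle point, taken in free energy, has a barrier that comes to 16.9 kcal/mol above the complex of the two partners, in free energy (harmonic, 1 atm) at ωB97M-V/def2-TZVP//B3LYP-D3(BJ)/def2-SVP in the gas phase. With the low modes after Grimme, it has a barrier that comes to 15.3 kcal/mol above the complex of the two partners, in free energy (low modes after Grimme, 1 atm) at ωB97M-V/def2-TZVP//B3LYP-D3(BJ)/def2-SVP in the gas phase. The barrier in electronic energy at B3LYP-D3(BJ)/def2-SVP in the gas phase counted from the complex of the two partners and that counted from the separated molecules lie 1.0 kcal/mol apart, which counts as about the same. One caution: in a basis of this size each partner borrows the other's basis functions once the two are close, which lowers the complex and the transition state by a few kcal/mol against the separated molecules (basis-set superposition).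

Where does the step lead? The path ends in the six-membered ring `C[C@@H]1CC=C(Cl)CS1`, with the chlorine on a carbon of its double bond. The step has a reaction energy that comes to -40.5 kcal/mol between the minima at the two ends of the path, in electronic energy at ωB97M-V/def2-TZVP//B3LYP-D3(BJ)/def2-SVP in the gas phase. The geometry method has a reaction energy that comes to -37.4 kcal/mol between the minima at the two ends of the path, in electronic energy at B3LYP-D3(BJ)/def2-SVP in the gas phase.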